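What happens to the ring in `C[C:1]1(C)[C:5](=O)[O:6][C@H:4]1c1ccccc1F>>C[C:1](C)=[C:5]=O.Fc1ccccc1[CH:4]=[O:6]`, bond by bond?

Start with the groups at the reacting atoms. In the reactant `C[C:1]1(C)[C:5](=O)[O:6][C@H:4]1c1ccccc1F`, C1 carries two methyl groups, and its neighbour C5 is a carbonyl carbon with an oxygen outside the ring. C4 carries one hydrogen and a phenyl ring, which has a fluorine on the position adjacent to the point of attachment; C4 is drawn with a defined configuration. O6 is the ring oxygen, bonded to C5 and C4. The step drawn here, read from left to right, is a [2+2] cycloreversion of a beta-lactone to a ketene and a carbonyl compound.

The reactant is one molecule with a four-membered ring of three carbons and one oxygen. The product side holds two separate molecules. The ketene `C[C:1](C)=[C:5]=O` is a chain of C1, C5 and the carbonyl oxygen, with the two methyl groups on the C1 end. The carbonyl compound `[O:6]=[CH:4]c1ccccc1F` is an aldehyde: C4 and O6 make up its carbonyl group, and C4 is attached to the fluorophenyl ring. Two ring bonds break, C1-C4 and O6-C5. C1-C5 rises to a double bond in the ketene, and C4-O6 rises to a double bond in the aldehyde. C5 ends with two neighbours, C1 and its oxygen, each joined to it by a double bond.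

The geometries come from B3LYP-D3(BJ)/def2-SVP and stay the same at both levels; by reaction energy is meant the difference between the separate, relaxed molecules of the two sides; electronic energies in the gas phase are used throughout. The reaction energy of this step is 26.3 kcal/mol at B3LYP/def2-SVP, 33.8 kcal/mol at B3LYP-D3(BJ)/def2-SVP, a shift of +7.5 kcal/mol. Within the class, over 167 counted steps, the median shift is +5.4 kcal/mol, with eight of ten between +3.8 kcal/mol and +6.6 kcal/mol; among those counted, this step lies over that span. On a further step of the class, the class's rule gives its reaction energy at B3LYP-D3(BJ)/def2-SVP as the one at B3LYP/def2-SVP plus 5.4 kcal/mol, usually to within 1.6 kcal/mol, as far as that span reaches from the median; what the margin covers is the shift's spread among the counted steps, not the error of either level. For this step the rule yields 26.3 kcal/mol plus 5.4 kcal/mol, that is 31.7 kcal/mol; the calculation at B3LYP-D3(BJ)/def2-SVP has 33.8 kcal/mol; 2.1 kcal/mol apart, outside the margin.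

How often such an estimate holds was counted on some computed cases of the class; for further cases it may hold less often.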